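What does this step do to its atoms, and how large is the correction to its barrier?

Start with the groups on the drawing, `C[N:4](N)[C:3](C)(C)[C:2](=O)[OH:7]>>C[N:4](N)[C:2](=O)[C:3](C)(C)[OH:7]`: C3 carries two methyl groups, and its remaining neighbours are N4 and the acid carbon C2. A class here gathers steps in which the same bonds change; in this step a carbon-nitrogen bond forms, a carbon-oxygen bond forms, a carbon-nitrogen bond breaks and a carbon-oxygen bond breaks; its fellow members are steps that start from one molecule, from two public data sets, recomputed here. In the steps of one class the same bonds change and the same ones share an atom; the members have at most 9 non-hydrogen atoms.

The reactant is a carboxylic acid: C2 is its carbonyl carbon, and O7 is its hydroxyl oxygen. The nitrogen N4 carries a methyl group and an amino group, and it has no hydrogen of its own. C3 carries no hydrogen, and C2 carries none either. Reactant and product are isomers, neither drawn with a ring or a formal charge. Four bonds change: C3-N4 breaks, C2-O7 breaks, N4-C2 forms and C3-O7 forms. At the saddle point the reacting atoms C2, C3, N4 and O7 form a ring of four atoms. The product is a hydrazide: C2 now bears N4 in place of O7, and C3 now bears O7 as a hydroxyl group in place of N4.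

The two barriers told here count from the minimum at the reactant end of the path; in this class one molecule passes through the saddle point; all at B3LYP-D3(BJ)/def2-SVP in the gas phase, the geometries and harmonic frequencies too. Vibrations keep half a quantum each even at absolute zero: the zero-point energy; its change on the way to the saddle point goes into the barrier. -3.8 kcal/mol: that is the correction of this step, whose barrier is 74.7 kcal/mol in electronic energy and 70.9 kcal/mol with zero-point energy. 104 of this class's steps give a median correction of -4.0 kcal/mol; their middle four fifths span -4.6 kcal/mol to -2.8 kcal/mol; the step told here lies inside that range. With 4.0 kcal/mol taken off, the electronic barrier met the barrier with zero-point energy within 1.2 kcal/mol in at least four of five counted steps; the same serves for a further step of the class. Checked on this step itself: 70.7 kcal/mol from the rule, 70.9 kcal/mol from the calculation, a distance of 0.2 kcal/mol, inside the margin.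

How often such an estimate holds was counted on some computed cases of the class; for further cases it may hold less often.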